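Let us begin with what the forecaster could see, and what not. It could see the two drawn structures, the list of bonds that change, and the question put to it. It could see no number of the calculation. You are in the same position for the next few minutes, so look at the reactant `CC/[CH:7]=[CH:8]/[O:3][CH2:5][CH:1]=[CH2:2]` and the product `CC[C@@H:7]([CH2:2][CH:1]=[CH2:5])[CH:8]=[O:3]` with me.

What can you read off the drawing? An oxygen, O3, joins two pieces. On one side stands a methylene carbon, C5, which is bonded to C1 of the double bond C1-C2. On the other side stands the double bond C7-C8, and C7 carries an ethyl group. In the product O3 belongs to an aldehyde on C8, and C7 is joined to C2. So C7-C2 forms and O3-C5 breaks. C8-O3 rises to a double bond, and so does C5-C1. C7-C8 drops to a single bond, and so does C1-C2. The reacting atoms O3, C5, C1, C2, C7 and C8 close a ring of six atoms at the transition state, and its shape is a chair.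

How did the forecaster get from there to its guesses? The forecaster reasoned that the ethyl group would cost something at the carbon that receives the new bond, and it expected a barrier slightly above that of a parent without this group. The forecaster thought that nothing on either fragment would push the step toward ionic character. It therefore expected a balanced arrangement of the six atoms. The breaking bond should be stretched beyond a single bond without having parted. The forming bond should still be long, since the forecaster judged that oxygen would release its partner more readily than two carbons would commit to each other. The forecaster argued that the step should release energy, because a carbonyl group would replace a carbon-carbon double bond. It reasoned that this release would keep the transition state from drifting toward the product side. Its guess for the position was central.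

Now to the geometry of the saddle point. Start with the bond that is to be made. The optimised structure has C7-C2 measuring 2.35 Å at the transition state, against C7-C2 measuring 1.54 Å at the product end of the path. The blind forecast of 2.25 Å for C7-C2 at the transition state was 0.10 Å too short, which counts as a hit. And the bond to oxygen? It begins with O3-C5 measuring 1.42 Å at the reactant end of the path, and the saddle point shows O3-C5 measuring 1.92 Å at the transition state. On this second distance, the forecast of 1.93 Å for O3-C5 was 0.01 Å too long, which counts as a hit.

How far have the two bonds come by another yardstick? You need a convention here: the charges are IAO charges and the bond orders are of Wiberg's kind, in the IAO basis, at B3LYP-D3(BJ)/def2-SVP. By that count the calculation finds a bond order of 0.30 for C7-C2 at the transition state and a bond order of 0.44 for O3-C5. Put as progress, C7-C2 has made 31% of its change in bond order, while O3-C5 has made 53% of its change in bond order. O3-C5 is further along than C7-C2 at the transition state. Across both, the two forming and breaking bonds have made 42% of their change in bond order on average at the transition state. Where does that place the saddle point along the way? The blind forecast that the transition state would be central holds: the transition state is central. As for the course of the path, the path runs in one stage.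

That leaves the energies, and again a convention comes before the numbers: barriers are counted from the reactant at its lowest located minimum; unless something else is named they are given in enthalpy, in the gas phase, at ωB97M-V/def2-TZVP//B3LYP-D3(BJ)/def2-SVP. What does the product side look like? The two sides are separated by a reaction energy in enthalpy between the separate, relaxed molecules of the two sides at ωB97M-V/def2-TZVP//B3LYP-D3(BJ)/def2-SVP in the gas phase that comes to -17.9 kcal/mol. How high is the climb? Look at one other functional to begin with, which yields a barrier in enthalpy above the reactant at its lowest located minimum at B3LYP-D3(BJ)/def2-TZVP//B3LYP-D3(BJ)/def2-SVP in the gas phase that comes to 23.7 kcal/mol. Next to it the class can set a barrier in enthalpy above the reactant at its lowest located minimum at ωB97M-V/def2-TZVP//B3LYP-D3(BJ)/def2-SVP in the gas phase that comes to 30.3 kcal/mol. The blind forecast of 27.5 kcal/mol for the barrier in enthalpy above the reactant at its lowest located minimum at ωB97M-V/def2-TZVP//B3LYP-D3(BJ)/def2-SVP in the gas phase was 2.8 kcal/mol too low.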